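Which bonds have to be made and broken in `C=[CH:4][O:8][CH2:6][O:5]CN>>[O:8]=[CH2:6].C=[CH:4][O:5]CN`? A class here gathers steps in which the same bonds change; in this step a carbon-oxygen bond forms, two carbon-oxygen bonds break and a carbon-oxygen single bond becomes a double bond; its fellow members are steps that start from one molecule, from two public data sets, recomputed here. Membership goes by the changing bonds and by which of them share an atom, not by what else the molecule bears; the largest member has 10 non-hydrogen atoms.

C4-O5 has to form, and C4-O8 and C6-O5 have to break, while C6-O8 rises to a double bond. The reactant is one open chain with no formal charge on any atom. At one end of the chain a terminal methylene carbon is doubly bonded to C4, a vinyl carbon that bears one hydrogen and a single bond to O8. O8 is bonded to C6, a methylene carbon with two hydrogens that links O8 to O5, and this makes C6 the central carbon of an acetal. The second bond of O5 goes to another methylene carbon, which carries a primary amino group at the other end of the chain. The amino nitrogen stands two bonds away from O5. At the saddle point the reacting atoms C4, O5, C6 and O8 form a ring of four atoms. The step starts from one molecule and ends in two. One product, `[CH2:6]=[O:8]`, is formaldehyde, in which C6 bears its two hydrogens and a double bond to O8, and O8 has no other bond. The other product, `C=[CH:4][O:5]CN`, holds the new bond, with O5 now between C4 and the methylene carbon of the aminomethyl group.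

In this class one molecule passes through the saddle point; its barriers here are measured from the minimum at the reactant end of the path, at B3LYP-D3(BJ)/def2-SVP, on that level's own geometries and harmonic frequencies, the gas ideal at 1 atm, 298.15 K. Zero-point energy, thermal enthalpy and entropy all change on the way up; the first two changes, and minus the temperature times the third, make the electronic barrier a free energy of activation. -1.6 kcal/mol: that is the correction of this step, whose barrier is 72.5 kcal/mol in electronic energy and 70.9 kcal/mol in free energy. Counted over 110 of the class's steps, the correction has a median of -2.1 kcal/mol; the middle four fifths reach from -3.4 kcal/mol to -0.9 kcal/mol; the step told here lies inside that range. With only the electronic barrier of a further step in hand: take off 2.1 kcal/mol, keep 1.3 kcal/mol as margin; at least four of five counted steps lay inside. Checked on this step itself: 70.4 kcal/mol from the rule, 70.9 kcal/mol from the calculation, a distance of 0.5 kcal/mol, inside the margin.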